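`COC(=O)[C@@:2]12[C@](C)(C=O)C[C@@H:4]([CH:1]=[N:3]1)[N:9]=[N:8]2`

Right, the bonds. C2-N8 and N9-C4 are the two that break in `COC(=O)[C@@:2]12[C@](C)(C=O)C[C@@H:4]([CH:1]=[N:3]1)[N:9]=[N:8]2>>COC(=O)[C:2]1=[N:3][CH:1]=[CH:4]C[C@@]1(C)C=O.[N:9]#[N:8]`. As drawn, from left to right, this step is a retro-Diels-Alder loss of dinitrogen from the bicyclic adduct of an azine and an alkene.

Now I read the cage. C2 carries the ester group and is one bridgehead. C4 is the other. Three bridges join them: N3 and C1, then N8 and N9, then a bridge of two carbons. That third bridge has a methylene carbon on C4 and, on C2, a quaternary carbon with a methyl group and a formyl group. Any two bridges make a six-membered ring.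

With C2-N8 gone and N9-C4 gone, N8 and N9 leave as dinitrogen. C2-N3 rises to a double bond. C4-C1 rises to a double bond. C1-N3 drops to a single bond. N8-N9 rises to a triple bond. What stays behind is `COC(=O)[C:2]1=[N:3][CH:1]=[CH:4]C[C@@]1(C)C=O`, a ring of six atoms: C2, N3, C1, C4, the methylene carbon and the quaternary carbon.

So I have both ends. Now the questions. How high is the saddle point between them? One saddle point can carry several numbers, so which number do I call the barrier? What becomes of it at another level? What becomes of it in a continuum solvent? And where does the step end in energy?

I fix the convention now: what follows is electronic energy at ωB97M-V/def2-TZVP on geometries from B3LYP-D3(BJ)/def2-SVP in the gas phase wherever nothing else is named, with each barrier counted from the reactant at its lowest located minimum. The saddle point I am climbing to is s-trans: the non-reacting carbonyl group on C2 has its oxygen on the side of its bond to C2 away from the forming double bond C2-N3. For this structure the calculation finds a barrier in electronic energy above the reactant at its lowest located minimum at ωB97M-V/def2-TZVP//B3LYP-D3(BJ)/def2-SVP in the gas phase that comes to 9.4 kcal/mol.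

That is my reference number. Next I keep the structures and change the level. With the saddle point and the minima on both sides kept as optimised at B3LYP-D3(BJ)/def2-SVP, the barrier in electronic energy above the reactant at its lowest located minimum in the gas phase comes to 5.7 kcal/mol at B3LYP-D3(BJ)/def2-SVP, 8.1 kcal/mol at PBE0-D3(BJ)/def2-TZVP, 10.5 kcal/mol at ωB97X-D/def2-SVP and 9.4 kcal/mol at ωB97M-V/def2-TZVP.

I want each shift on its own, so I go through them one at a time. Set against B3LYP-D3(BJ)/def2-SVP, PBE0-D3(BJ)/def2-TZVP//B3LYP-D3(BJ)/def2-SVP raises the barrier, counted from the reactant at its lowest located minimum, by 2.4 kcal/mol, both in electronic energy in the gas phase. The second comparison uses the same reference. Set against B3LYP-D3(BJ)/def2-SVP, ωB97X-D/def2-SVP//B3LYP-D3(BJ)/def2-SVP raises the barrier, counted from the reactant at its lowest located minimum, by 4.8 kcal/mol, both in electronic energy in the gas phase.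

Last comes the medium. I have two solvents here, each with two continuum models, and I take them one solvent at a time. Going from the gas phase to a conductor-like polarizable continuum model of toluene at B3LYP-D3(BJ)/def2-SVP, in electronic energy, raises the barrier, counted from the reactant at its lowest located minimum, by 1.1 kcal/mol. With the other model of that solvent, going from the gas phase to the SMD (solvation model based on density) continuum model of toluene at B3LYP-D3(BJ)/def2-SVP, in electronic energy, raises the barrier, counted from the reactant at its lowest located minimum, by 1.4 kcal/mol. Now the second solvent. Going from the gas phase to a conductor-like polarizable continuum model of acetonitrile at B3LYP-D3(BJ)/def2-SVP, in electronic energy, raises the barrier, counted from the reactant at its lowest located minimum, by 1.9 kcal/mol. With its other model, going from the gas phase to the SMD (solvation model based on density) continuum model of acetonitrile at B3LYP-D3(BJ)/def2-SVP, in electronic energy, raises the barrier, counted from the reactant at its lowest located minimum, by 2.6 kcal/mol.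

That leaves the far end of the path, with the ring and dinitrogen apart. I find a reaction energy in electronic energy between the minima at the two ends of the path at B3LYP-D3(BJ)/def2-SVP in the gas phase that comes to -38.5 kcal/mol. I get a reaction energy in electronic energy between the minima at the two ends of the path at ωB97M-V/def2-TZVP//B3LYP-D3(BJ)/def2-SVP in the gas phase that comes to -39.5 kcal/mol.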